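The methyl member: `C[B:8](C)[CH2:3][C:4](C)=[O:5]>>C[B:8](C)[O:5][C:4](C)=[CH2:3]`. The trifluoromethyl member: `C[B:8](C)[CH2:3][C:4](C(F)(F)F)=[O:5]>>C[B:8](C)[O:5][C:4](C(F)(F)F)=[CH2:3]`. Each of the two reactions drawn here, read from left to right, is a 1,3-shift of boron from carbon to oxygen in an alpha-boryl ketone.

Same in both, and worth writing down so I stop rereading the labels: boron B8 carries two methyl groups that stay on it from left to right, and it is bound to the methylene carbon C3. C3 is bound to the carbonyl carbon C4, and O5 is the carbonyl oxygen. Each reactant is therefore a ketone with a dimethylboryl group on its alpha carbon. The bond changes are shared too: B8-O5 forms and B8-C3 breaks, in the same step, while C3-C4 rises to a double bond and C4-O5 drops to a single bond.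

The one change between the two: the group on C4 is a methyl group in the methyl member and a trifluoromethyl group in the trifluoromethyl member. It sits directly on C4, the atom between C3 and O5, and its own link to C4 is drawn single on both sides. Each product is an alkene: C3 is now a terminal methylene end, and C4 carries the varied group and O5, with the dimethylboryl group on O5.

The energies in both media rest on the geometries optimised in the gas phase; a barrier means, for both members, the height above the reactant at its lowest located minimum; at 1.0 kcal/mol or less a gap counts as too close to call; every barrier below is an electronic energy at B3LYP-D3(BJ)/def2-SVP. The methyl member's barrier stands at 9.7 kcal/mol and the trifluoromethyl member's at 16.6 kcal/mol in the gas phase, a gap of 6.9 kcal/mol with the methyl member as the lower. In a conductor-like polarizable continuum model of toluene the calculation gives 10.2 kcal/mol for the methyl member and 17.3 kcal/mol for the trifluoromethyl member: the two lie 7.1 kcal/mol apart, and the methyl member has the lower barrier. The barriers move by +0.5 kcal/mol for the methyl member and by +0.7 kcal/mol for the trifluoromethyl member between the gas phase and the conductor-like model of toluene; with its sign, as the trifluoromethyl member's barrier less the methyl member's, the gap reads +6.9 kcal/mol and then +7.1 kcal/mol: a move of 0.2 kcal/mol. Over 30 counted pairs, made of 35 reactions of this class, a gap moves by 0.3 kcal/mol in the median where a barrier moves by 0.5 kcal/mol (sizes alone), and by 0.8 kcal/mol or less in eight pairs of ten; of the 23 pairs whose gap is called in the gas phase, the order in the conductor-like model of toluene is the same in 22, the reverse in none and too close to call in 1; this pair is among those counted. As for a further pair of this class, the estimate of the gap in the conductor-like model of toluene is the gap in the gas phase, to within 0.8 kcal/mol in eight cases of ten; a single barrier moves further, though by less than twice as much: 0.5 kcal/mol in the median against 0.3 kcal/mol; the 0.8 kcal/mol comes from the spread of the gaps' moves and says nothing of the error of the continuum model. With 0.2 kcal/mol, the move of this pair's gap lies within the allowance of 0.8 kcal/mol; the pair's order holds: the methyl member has the lower barrier in the gas phase and in the conductor-like model of toluene.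

How often such an estimate holds was counted on some computed cases of the class; for further cases it may hold less often.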